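`[Cu:1]<-1([B:2]2OCCO2)(<-[CH2:4]=[CH:5]1Cc1cc(OC)c(cc1)OC(C1CCNCC1)=O)<-[C:3]1N(C(C)=C(N1C)C)C`

Start with what sits next to copper, Cu1, in this step: `[Cu:1]<-1([B:2]2OCCO2)(<-[CH2:4]=[CH:5]1Cc1cc(OC)c(cc1)OC(C1CCNCC1)=O)<-[C:3]1N(C(C)=C(N1C)C)C>>[Cu:1]([C@H:5]([CH2:4][B:2]1OCCO1)Cc1ccc(OC(=O)C2CCNCC2)c(c1)OC)<-[C:3]1N(C)C(C)=C(N1C)C`.
At the start Cu1 carries a tetramethyl imidazolylidene carbene and a boryl group. The same copper holds the alkene C5-C4 side-on; C4 is the bare end carbon, and C5 carries a benzyl group whose ring holds a methoxy group and a piperidine ester. What happens here is the shift of a boryl group from copper to the end carbon of a bound alkene. As the drawing has it, C4-B2 forms, and Cu1-B2 and Cu1-C4 break. Both geometries and energies were computed with OrbMol v2, a neural network potential; OrbMol v2 was fitted to ωB97M-V/def2-TZVPD, and a small network taught at that level on like steps corrected energies and geometries alike. The drawing set the direction of addition, the calculation did not find it, and the direction that puts Cu1 on C4 is not told here. No other reactive group of the molecule was tested.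

The forecaster had the drawing, the kind of step, the method and a note on the starting form, but no number. The forecaster read the carbene as a strong, compact donor whose methyl groups added little crowding, and it reasoned that this donor pushed electron density into the copper-boron bond and gave the boryl group a strongly nucleophilic character. It also noted that boron kept an empty orbital, only partly filled by its ring oxygens, and judged that the unhindered diol ring let B2 lean easily toward C4. It took the unsubstituted end carbon C4 as the natural site for boron, left C5 to finish on copper as a secondary alkyl, and treated the aryl ester and piperidine as remote spectators. It pictured a compact cyclic motion of copper, boron and the alkene carbons, and reasoned that, with the alkene already held, the climb paid only for partly breaking the copper-boron bond and the back-donation to the alkene while the empty boron orbital took density from the alkene. It judged the barrier low, with a penalty for substituted C5 offset by the accessible boron. It expected a strongly downhill step, as a pi bond and a copper-boron bond gave way to a strong carbon-boron sigma bond and a copper-carbon bond, and as copper relaxed to a linear product. It also expected an early saddle point, with Cu1-B2 stretching only a little.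

The measure is gas-phase electronic energy, from the starting form. The step faces a 13.6 kcal/mol barrier. One initial conformer lies behind the barrier. The step ends 25.3 kcal/mol below its start, which leaves 38.9 kcal/mol for the reverse step. All three points were calculated as singlets. What does the copper-boron contact do on the way up? Cu1-B2 runs from 2.04 Å at the outset to 2.05 Å at the top. C4 is the carbon that leaves copper. Cu1-C4 comes to 1.98 Å at the top, against 2.02 Å at the outset and 2.92 Å at the finish. C5 is the carbon that stays on it. At the top Cu1-C5 reads 2.01 Å; it is 2.10 Å at the outset and 1.97 Å at the finish. The carbene carbon is C3. At the top Cu1-C3 reads 1.90 Å; it is 1.98 Å at the outset and 1.94 Å at the finish. C5-C4 is 1.39 Å at the outset, 1.48 Å at the top and 1.55 Å at the finish. C4-B2 is 1.56 Å at the finish, and the saddle-point length of C4-B2 is left out, as the method fixes it less well. The remaining steps of the cycle were not computed. Now set the forecast beside these results. On the barrier the forecaster named 11.0 kcal/mol, which is 2.6 kcal/mol too low. On end minus start the forecaster offered -26.0 kcal/mol, which is 0.7 kcal/mol too low. On Cu1-B2 at the saddle the forecaster said 2.14 Å, which is 0.09 Å too long.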